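Start at the reactant end of the path, before any bond has started to change. The reaction as drawn, with its labelled atoms: `CC(=O)Oc1cccc([C:6]#[N+:4][S-:8])c1.C[CH:5]=[CH2:7]>>CC(=O)Oc1cccc([C:6]2=[N:4][S:8][CH2:7][C@@H:5]2C)c1`. As drawn, from left to right, this step is a 1,3-dipolar cycloaddition of a nitrile sulfide to an alkene.

Notes to self on what is there. The left-hand molecule is a benzene ring with two substituents, meta to each other. One is the ester group, an acetate joined to the ring through its single-bonded oxygen. The other is the reacting unit, a chain of three atoms: C6 is bonded to the ring, N4 is the middle atom, and S8 is the terminal atom. C6 and N4 share a triple bond. N4 carries the formal positive charge and S8 the formal negative charge. The right-hand molecule is propene. C5 and C7 share its double bond. C5 bears the methyl group and one hydrogen, and C7 is the methylene end with two hydrogens.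

What stands on the reacting atoms: C6 has the benzene ring as its one substituent. N4 is bonded to C6 and S8 alone, and S8 to N4 alone. The ester group stands on the benzene ring and is bonded to none of the reacting atoms.

Now the changes. Two bonds form. C6-C5 is a new bond, joining the ring-bearing carbon of the chain to the methyl-bearing carbon of propene. S8-C7 is the other new bond, joining the sulfur to the methylene end. C6-N4 drops to a double bond. C5-C7 drops to a single bond. No bond breaks as drawn, and the formal charges on N4 and S8 are gone on the right-hand side.

The product has a five-membered ring holding one nitrogen, one sulfur and three carbons. Going round it: C6, N4, S8, C7, C5, then back to C6. C5 is a stereocentre in the product, with its methyl group and its hydrogen. C7 is a methylene group between S8 and C5. C6 still carries the benzene ring, and the ester group is unchanged on that ring.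

Energies are electronic, at B3LYP-D3(BJ)/def2-SVP in the gas phase, counted from the complex of the two partners; how far a bond has come means the share made of its change in Wiberg bond order between the path's two ends. This step's barrier is 14.1 kcal/mol and its reaction energy -36.3 kcal/mol. At the saddle point C6-C5 measures 2.28 Å (bond order 0.28) and S8-C7 measures 2.72 Å (bond order 0.26). At the saddle point the two forming bonds have come 28% of their way on the mean; its class, 410 steps computed alike, has a median of 27%, with eight of ten from 22% to 32%: this step lies inside that span. Cut in two at their median reaction energy, -33.6 kcal/mol, these steps part so: the more downhill half has its saddle points at a median of 26%, the other half at 29%: in this class the bonds have come less far at the saddle points of the more downhill steps; this step is of the more downhill half. Three classes computed alike, in the order of their median reaction energies, each with that median and with the median of how far the bonds have come at its saddle points: this step's own class, 410 steps: -33.6 kcal/mol, 27%; 68 steps of the kind a [2+2] cycloaddition of two ketenes to a cyclobutane-1,3-dione: -27.8 kcal/mol, 39%; 632 steps of the kind an electrocyclic ring opening of a cyclobutenone to a vinylketene: -1.5 kcal/mol, 59%. Within 5 points of the median of this step's class: there lie eight of ten or more of its steps, and so much a next step of the class has to allow for; less far the more downhill that next step is. On the same geometries the more reliable ωB97M-V/def2-TZVP gives this step a reaction energy of -46.3 kcal/mol. At ωB97M-V/def2-TZVP the median reaction energy for this step's class would be about -44 kcal/mol in place of -33.6 kcal/mol.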